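Look at which groups sit on or next to the reacting atoms in this reaction: `ClC=[C:6]=[O:7].CO[CH:9]=[C:1]=O>>CO[C@@H:9]1/[C:6](=C\Cl)[O:7][C:1]1=O`. Each partner is a ketene, a carbon with two double bonds, one to an oxygen and one to a further carbon. In chloroketene, `ClC=[C:6]=[O:7]`, C6 is that central carbon and O7 is its oxygen. The neighbour of C6 carries a chlorine and a hydrogen, so the chlorine stands one atom away from C6. In methoxyketene, `CO[CH:9]=[C:1]=O`, C1 is the central carbon, and C9 next to it carries a methoxy group and a hydrogen. So the methoxy oxygen sits directly on C9.

Now, what has to happen? Read the answer off the product, `CO[C@@H:9]1/[C:6](=C\Cl)[O:7][C:1]1=O`. It holds a four-membered ring. Walk round that ring and you meet C9, C6, O7 and C1, and then C9 again. So two bonds form: C9-C6 forms and C1-O7 forms. C9-C1 drops to a single bond, and C6-O7 drops to a single bond.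

What does each partner bring to the ring? Chloroketene brings its carbon-oxygen double bond, C6 and O7. Methoxyketene brings its carbon-carbon double bond, C9 and C1. And what stays outside the ring? The carbon with the chlorine takes no new bond and remains double-bonded to C6. The oxygen on C1 takes no new bond either, and remains a carbonyl oxygen. C1 is bonded to O7 as well, so the ring contains an ester group. C9 keeps its methoxy group and its hydrogen, and the product is drawn with a defined configuration there. Count the atoms and you will see that nothing leaves: every atom of both partners stands in the product.

How high is the barrier to all of this?

Energies are electronic, at B3LYP-D3(BJ)/def2-SVP; the barrier is counted from the complex of the two partners; each number in a solvent rests on single points at the gas-phase geometries and is set against the gas phase; 0.5 kcal/mol or less counts as about the same. This step has, in the calculation, a barrier of 11.1 kcal/mol in the gas phase. The conductor-like model lowers the barrier by 0.6 kcal/mol in acetonitrile and lowers it by 0.3 kcal/mol in toluene: the second counts as about the same as in the gas phase. SMD lowers the barrier by 0.8 kcal/mol in acetonitrile and lowers it by 0.3 kcal/mol in toluene: the second counts as about the same as in the gas phase. Which of the two continuum models is used, the conductor-like one or SMD, moves the barrier by no more than 0.5 kcal/mol for either solvent. The charges are IAO charges. The labelled atoms are C6 and O7 of chloroketene and C9 and C1 of methoxyketene as drawn: C9-C6 forms, C1-O7 forms, C9-C1 drops to a single bond and C6-O7 drops to a single bond. Signs aside, the labelled atoms bear about as much charge at the transition state as at the reactant end of the path. Take 100 steps computed alike whose labelled atoms bear about as much charge, signs aside, at the transition state: acetonitrile in the conductor-like model lowers the barrier in 51 of them, leaves it about the same in 33 and raises it in 16; this step is among the 51 with the lower barrier; in SMD acetonitrile lowers this step's barrier.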